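I start with the groups. In `CC(C)C/[C:7](C)=[S+:1]/[O-:5]` C7 carries a methyl group and an isobutyl group, and it is double-bonded to S1. S1 carries the formal plus charge and O5 the formal minus charge. In `FC(F)(F)[C:6]#[CH:8]` C6 carries the trifluoromethyl group, and C8 is the terminal alkyne carbon with its hydrogen. My reacting atoms are the chain C7, S1, O5 and the two carbons of the triple bond.

The two ends of the chain must each find an alkyne carbon, so there are two ways to pair them. I write both down. On the substituted carbon at oxygen path, C7-C8 forms and O5-C6 forms, and the product is `CC(C)C[C@@:7]1(C)[CH:8]=[C:6](C(F)(F)F)[O:5][S:1]1`. On the substituted carbon at carbon path, C7-C6 forms and O5-C8 forms, and the product is `CC(C)C[C@@:7]1(C)[S:1][O:5][CH:8]=[C:6]1C(F)(F)F`. In both, C7-S1 drops to a single bond and C8-C6 drops to a double bond. Both products hold a ring of five atoms: C7, S1, O5 and the two alkyne carbons.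

Which pairing has the lower barrier? I begin with what a forecaster made of the structures alone. The forecaster reasoned, probably mistakenly, that the two alkyl groups would make C7 the electron-rich end of the chain, which in a sulfine is normally the oxygen. It thought that the trifluoromethyl group would pull density from the triple bond. The forecaster expected a nucleophile to attack at C8 because that would put the developing negative charge on C6 beside the trifluoromethyl group. On the forecaster's view of C7, that polarity should suit both partners on the substituted carbon at oxygen path. The forecaster reasoned that C7 would also avoid the carbon shielded by the trifluoromethyl group on that path. The forecaster argued that the other path would bring the alkyl groups of C7 against the trifluoromethyl group on C6. It reasoned that the negative charge would then sit on C8 with nothing to stabilise it. The forecaster expected that the substituted carbon at oxygen path would have the lower barrier. It also guessed a size for the gap.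

For the energies, the level is ωB97M-V/def2-TZVP//B3LYP-D3(BJ)/def2-SVP in the gas phase and the energies are given in electronic energy, unless something else is named; a barrier is counted from the separated molecules. The blind forecast that the substituted carbon at oxygen path would have the lower barrier does not hold: the barrier in electronic energy above the separated molecules at ωB97M-V/def2-TZVP//B3LYP-D3(BJ)/def2-SVP in the gas phase on the substituted carbon at carbon path, 19.1 kcal/mol, is lower than that on the substituted carbon at oxygen path, 21.8 kcal/mol. As for the size of the gap, the blind forecast of 4.0 kcal/mol for the gap by which the substituted carbon at oxygen path would lie below the other, both barriers taken in electronic energy above the separated molecules at ωB97M-V/def2-TZVP//B3LYP-D3(BJ)/def2-SVP in the gas phase, came out 6.7 kcal/mol too large. The barrier in electronic energy above the separated molecules at ωB97M-V/def2-TZVP//B3LYP-D3(BJ)/def2-SVP in the gas phase of the substituted carbon at carbon path lies 2.7 kcal/mol below that of the substituted carbon at oxygen path, and the substituted carbon at carbon path is favoured over the substituted carbon at oxygen path, of the paths computed.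

I go to the transition states next. By bond order is meant the Wiberg bond order in the IAO basis, by charge the IAO charge, at B3LYP-D3(BJ)/def2-SVP. At each one the reacting atoms form a ring of five atoms. The transition state is early in both paths. The two paths are about the same in the mean share of their change in bond order that the two forming bonds have made, the charge on C7, the charge on O5 and the synchronicity, all at the transition state.

Next I take the two alkyne carbons. On the substituted carbon at oxygen path C8 meets C7 and C6 meets O5. There I read a charge of -0.22 e on C8 at the transition state of the substituted carbon at oxygen path and a charge of -0.02 e on C6. The forecaster's guess that this path would put the negative charge on C6 does not hold. On the substituted carbon at carbon path C6 meets C7 and C8 meets O5. Its transition state shows a charge of -0.20 e on C6 at the transition state of the substituted carbon at carbon path and a charge of -0.06 e on C8. The guess that the negative charge would sit on C8 on this path does not hold either.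

Now the two products. The reaction energy in electronic energy between the separate, relaxed molecules of the two sides at ωB97M-V/def2-TZVP//B3LYP-D3(BJ)/def2-SVP in the gas phase on the substituted carbon at oxygen path, -51.5 kcal/mol, is higher than that on the substituted carbon at carbon path, -54.2 kcal/mol.

Last, I go back to the two transition states once more: the barrier in electronic energy above the separated molecules at B3LYP-D3(BJ)/def2-SVP in the gas phase on the substituted carbon at oxygen path, 12.3 kcal/mol, is higher than that on the substituted carbon at carbon path, 8.2 kcal/mol.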